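How high is the pass this step has to cross, and what do the two bonds that change look like at the top of it?

The step as drawn: `CC(C)[CH2:4][C@@:3]([O-:1])([OH:7])[C:5](C(C)C)=[O:8]>>CC(C)[CH2:4][C@:5](C(C)C)([C:3](=[O:1])[OH:7])[O-:8]`.

As drawn, from left to right, this step is a 1,2-shift of a carbon group in the hydroxide adduct of an aliphatic 1,2-diketone, the migration step of the benzilic acid rearrangement.

Start with the left side. C3 carries four groups: the negatively charged O1, the hydroxyl oxygen O7, the methylene carbon C4 of an isobutyl group, and C5. C5 is a ketone carbon, double-bonded to O8 and bearing an isopropyl group. On the right, C4 is bonded to C5, O8 carries the negative charge, and C3 is the carbon of a carboxylic acid group, with O1 as its carbonyl oxygen and O7 as its hydroxyl. Reading across, C3-C4 breaks and C4-C5 forms in the same step. O1-C3 rises to a double bond and C5-O8 drops to a single bond. The isopropyl group stays on C5 throughout.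

By bond order is meant the Wiberg bond order in the IAO basis, by charge the IAO charge, at B3LYP-D3(BJ)/ma-def2-SVP (with p functions on hydrogen).

That leaves three things open. How stretched are the two bonds at the saddle point? Which of them has changed further by then? Does the migrating carbon carry extra charge on its way across?

For scale, the path starts with C3-C4 at 1.55 Å at the reactant end of the path and finishes with C4-C5 at 1.57 Å at the product end of the path. The optimised saddle point, with a single imaginary frequency of 313i cm-1, has C4-C5 at 2.25 Å and C3-C4 at 2.12 Å at the transition state. On the progress of each bond, C3-C4 has made 61% of its change in bond order, while C4-C5 has made 31% of its change in bond order. At the transition state, C4-C5 is less advanced than C3-C4. For the two carbon-oxygen bonds whose drawn order differs between the two sides, the saddle point has O1-C3 with a bond order of 1.45 at the transition state and C5-O8 with a bond order of 1.50.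

Where does this point lie between the two ends? This is a central transition state, and on average the two forming and breaking bonds stand at 46% of their change in bond order at the transition state. Along the path the bonds change in one stage.

Now the charge on the migrating carbon. The calculation has C4 with a charge of -0.27 e at the reactant end of the path and C4 with a charge of -0.35 e at the transition state. The carbon it leaves shows C3 with a charge of 0.38 e at the reactant end of the path and C3 with a charge of 0.44 e at the transition state. The carbon it joins shows C5 with a charge of 0.35 e at the reactant end of the path and C5 with a charge of 0.29 e at the transition state.

That brings us to the height. The setting, unless another is named: electronic energy, ωB97M-V/def2-TZVP//B3LYP-D3(BJ)/ma-def2-SVP (with p functions on hydrogen), a conductor-like polarizable continuum model of water, with a barrier measured from the reactant at its lowest located minimum; the geometries were optimised in that medium too.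

On that footing the calculation gives a 21.8 kcal/mol barrier at ωB97M-V/def2-TZVP//B3LYP-D3(BJ)/ma-def2-SVP (with p functions on hydrogen) in a conductor-like polarizable continuum model of water, in electronic energy, above the reactant at its lowest located minimum.

Does the surrounding medium matter to the climb? The barrier, counted from the reactant at its lowest located minimum, rises by 5.3 kcal/mol on the way from the gas phase into a conductor-like polarizable continuum model of water, at B3LYP-D3(BJ)/ma-def2-SVP (with p functions on hydrogen), both on the geometries optimised in a conductor-like polarizable continuum model of water, in electronic energy.

Where does the step end? The computed answer is a reaction energy of -5.7 kcal/mol at ωB97M-V/def2-TZVP//B3LYP-D3(BJ)/ma-def2-SVP (with p functions on hydrogen) in a conductor-like polarizable continuum model of water, in electronic energy, between the reactant and the product, each at its lowest located minimum.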